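`C[C@@:9]12[N:11]=[N:5][C@@H:3]([N:6]=[N:7]1)[C:2](C)=[CH:4]2>>C[c:9]1[n:11][n:5][cH:3][c:2](C)[cH:4]1.[N:6]#[N:7]`

`COB(OC)[C:2]1=[CH:4][C@@:9]2(C)[N:11]=[N:5][C@@H:3]1[N:6]=[N:7]2>>COB(OC)[c:2]1[cH:3][n:5][n:11][c:9](C)[cH:4]1.[N:6]#[N:7]`

The two reactions shown share their class: either one, taken from left to right as drawn, is a retro-Diels-Alder loss of dinitrogen from the bicyclic adduct of an azine and an alkyne.

The two reactions differ at one place: the methyl member has a methyl group on C2, and the dimethoxyboryl member has a dimethoxyboryl group there, bonded through boron. In each member, the left-hand side is one bicyclic molecule. Its bridgeheads, C9 and C3, are linked by three two-atom bridges: N7 and N6, N11 and N5, and C4 and C2, each drawn with a double bond. The right-hand side is two molecules: dinitrogen, made of N6 and N7, and a six-membered ring of C9, N11, N5, C3, C2 and C4.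

The same changes apply to both members. C9-N7 and N6-C3 break, and no bond appears between atoms that are unbonded on the left. N7-N6, double on the left, is triple on the right. C9-N11, C9-C4, C3-N5 and C3-C2, single on the left, gain double-bond character in the new ring, and N5-N11 and C4-C2, double on the left, become bonds of that ring.

On the left, the changed group sits on C2, next to C3, which loses N6. On the right, it sits on the ring at C2, between C3 and C4.

In the solvent model no structure is relaxed again: reactants and products stand as optimised in the gas phase; only the medium changes; the reaction energies stay electronic and at B3LYP-D3(BJ)/def2-SVP; for both members the reaction energy is taken between the separate, relaxed molecules of the two sides, right-hand side less left-hand side; two reaction energies within 1.0 kcal/mol of each other are too close to call; otherwise the more negative one is named as the lower. Taken in the gas phase, the reaction energy is -59.3 kcal/mol in the methyl member's case and -55.6 kcal/mol in the dimethoxyboryl member's: a difference of 3.7 kcal/mol, and the methyl member lies lower. In a conductor-like polarizable continuum model of acetonitrile the methyl member shows a reaction energy of -61.0 kcal/mol, the dimethoxyboryl member one of -57.2 kcal/mol; the two differ by 3.8 kcal/mol, with the methyl member the lower. The difference, the dimethoxyboryl member's reaction energy less the methyl member's, is what a formal exchange would cost or give: the dimethoxyboryl member's reaction forwards together with the methyl member's backwards. From the gas phase to the conductor-like model of acetonitrile, -1.7 kcal/mol is the shift of the methyl member's reaction energy and -1.6 kcal/mol that of the dimethoxyboryl member's; with its sign, the difference is +3.7 kcal/mol before and +3.8 kcal/mol after the change, 0.1 kcal/mol apart. From 35 reactions of this class 48 pairs were formed and counted: a pair's difference changes by a median of 0.2 kcal/mol, against 1.8 kcal/mol for a reaction energy alone, both as sizes; in eight pairs out of ten the change is 0.5 kcal/mol or less; a lower member is named in the gas phase in 26 pairs; in the conductor-like model of acetonitrile that member stays lower in 25, gives way in none, and the call is too close in 1; that count includes this pair. On a further pair from this class, no correction is applied: the difference in the gas phase is taken over in the conductor-like model of acetonitrile, and eight times out of ten that misses by 0.5 kcal/mol or less; of the 26 ranked pairs the ranking survives in 25; the 0.2 kcal/mol of a difference compares with 1.8 kcal/mol for a reaction energy on its own: at least double; what is measured is the change of medium, not the error of the continuum model. In this pair the difference changes by 0.1 kcal/mol, within the rule's 0.5 kcal/mol; the ranking is the same both times: the methyl member lies lower in the gas phase and in the conductor-like model of acetonitrile.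

How often such an estimate holds was counted on some computed cases of the class; for further cases it may hold less often.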